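What barrier does the step below carry, how does it stand among the steps of its class, and what is to be allowed for on a next step of that class? The reactant `C[C@@H:5]([OH:4])[CH2:7][CH:8]=O` bears a hydroxyl group on C5 and an aldehyde group at C8, and the methylene carbon C7 links the two carbons: `C[C@@H:5]([OH:4])[CH2:7][CH:8]=O>>C[CH:5]=[CH2:7].O=[CH:8][OH:4]`. This step is classed by the bonds that change in it: a carbon-oxygen bond forms, a carbon-carbon bond breaks, a carbon-oxygen bond breaks and a carbon-carbon single bond becomes a double bond; the other members are steps that start from one molecule, taken from two public data sets and computed anew, that share this pattern. In the steps of one class the same bonds change and the same ones share an atom; the members have at most 10 non-hydrogen atoms. The reactant is a single open-chain molecule, a hydroxy aldehyde of four carbons. C5 is a stereocentre and carries, beside O4 and C7, a methyl group and one hydrogen. O4 carries one hydrogen of its own. C7 carries two hydrogens, and C8 carries one hydrogen and the carbonyl oxygen. In this step C7-C8 breaks, C5-O4 breaks, O4-C8 forms and C5-C7 rises to a double bond. At the saddle point, O4, C5, C7 and C8 form a ring of four atoms. The products are two molecules. In propene, `[CH2:7]=[CH:5]C`, C5 now bears the methyl group, one hydrogen and the new double bond, and C7 ends the chain as a methylene group. In formic acid, `O=[CH:8][OH:4]`, C8 now bears O4 as its hydroxyl oxygen, beside its carbonyl oxygen and its hydrogen. Counted from the minimum at the reactant end of the path: electronic energies, gas phase, geometries from B3LYP-D3(BJ)/def2-SVP throughout. 61.5 kcal/mol at M06-2X/def2-TZVP, 59.4 kcal/mol at ωB97M-V/def2-TZVP: this step's barrier moves by -2.1 kcal/mol between the two. For that change the class's median is -2.2 kcal/mol over 343 steps computed alike; eight of ten lie between -3.1 kcal/mol and -0.5 kcal/mol; this step lies inside that span. For a next step of this class computed alike, add the class's median to its barrier at M06-2X/def2-TZVP and allow 1.7 kcal/mol either way for the barrier at ωB97M-V/def2-TZVP: of the steps counted, eight of ten or more bear that out. On this step itself the barrier at M06-2X/def2-TZVP lies 2.1 kcal/mol from the one at ωB97M-V/def2-TZVP; the median added brings it to 59.3 kcal/mol, 0.1 kcal/mol away: within the allowance. This step is one of the 343 steps counted.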